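Let us put both partners on the board and read what is drawn. The first is `C=C(C)C=O`, with labels `C[C:9](=[CH2:1])[CH:6]=[O:7]`. C1 is a methylene end. C9 next to it carries a methyl group and the aldehyde carbon C6. C6 bears one hydrogen and the oxygen O7. The second partner is `C1=CCC1`, with labels `C1C[CH:4]=[CH:8]1`: a ring of four carbons in which C4 and C8 share the double bond and the other two members are methylene groups.

The product is `C[C:9]1=[CH:6][O:7][C@@H:4]2CC[C@@H:8]2[CH2:1]1`. Two bonds form: C1-C8 is a new bond between carbons, and O7-C4 is a new bond from oxygen to carbon. In the drawing C9-C6 rises to a double bond. C1-C9 drops to a single bond, C6-O7 drops to a single bond, and C8-C4 drops to a single bond. At the transition state the reacting atoms make a ring of six, and the arrangement is exo.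

What would one say from the structures alone? The forecaster reasoned that the enal is the electron-poor partner, and it reasoned that C1 is its most electrophilic site. It thought the oxygen the least eager to bond to a plain alkene carbon, so it expected the carbon-carbon bond to change before the carbon-oxygen bond. The forecaster expected the closure at oxygen to come smoothly once the carbon bond is made, so that the path would run in one stage with no intermediate. The forecaster judged an unactivated alkene a demanding partner, and it thought that a bound complex of the partners would lengthen the climb. With moderate heat release in mind, it expected a central transition state.

Now we walk the path, and we need conventions for that. On the energies: what follows is electronic energy at B3LYP-D3(BJ)/def2-SVP in the gas phase wherever nothing else is named, with each barrier counted from the complex of the two partners. On the bonds: the bond orders are of Wiberg's kind, in the IAO basis.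

We begin near the reactant end and look at the two gaps that are to close: at 24% of the stretch of the path in which the bonds change the electronic energy at B3LYP-D3(BJ)/def2-SVP in the gas phase is 16.0 kcal/mol above the complex of the two partners, with C1-C8 at 2.31 Å (bond order 0.19), O7-C4 at 2.37 Å (0.11).

Next we ask how high the top is. Our path passes over a barrier of 19.9 kcal/mol in electronic energy above the complex of the two partners at B3LYP-D3(BJ)/def2-SVP in the gas phase. Beside it we write the second treatment, which has a barrier of 25.2 kcal/mol in electronic energy above the complex of the two partners at ωB97M-V/def2-TZVP//B3LYP-D3(BJ)/def2-SVP in the gas phase. Concerning that height, the blind forecast of 23.0 kcal/mol for the barrier in electronic energy above the complex of the two partners at B3LYP-D3(BJ)/def2-SVP in the gas phase came out 3.1 kcal/mol too high.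

Where on the path does the top lie? The blind forecast that the transition state would be central does not hold: judged by how far the bond changes have come, the transition state is early.

Is there any stop between the ends? The forecast that the path would run in one stage holds: the path runs in one stage.

What about the sequence of the two new bonds? Here the forecast that C1-C8 would change before O7-C4 along the path has the numbers leaning for it: they put C1-C8 ahead, though not by enough on every measure for a firm call.

Finally we look at the same two contacts at the product end: at 100% of the stretch of the path in which the bonds change the electronic energy at B3LYP-D3(BJ)/def2-SVP in the gas phase is 21.1 kcal/mol below the complex of the two partners, with C1-C8 at 1.55 Å (bond order 0.98), O7-C4 at 1.58 Å (0.86).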